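We begin with what sits on the reacting atoms in `C[c:6]1[cH:1][cH:3]c(=O)o[cH:9]1.FC(F)[C:7]#[CH:8]>>C[C:6]1=[CH:1][C@@H:3]2C(=O)O[C@H:9]1[C:7](C(F)F)=[CH:8]2`. In the six-membered ring on the left, C3 carries a hydrogen and stands next to the carbonyl carbon. C9 also carries a hydrogen, and it is bonded to the ring oxygen. The methyl group sits on C6, right next to C9. On the alkyne, C7 carries the difluoromethyl group, while C8 carries a hydrogen. Two bonds form, C3-C8 and C9-C7. On the right of the board, C1-C6 and C8-C7 are both drawn as double bonds.

As drawn, from left to right, this step is a Diels-Alder reaction of a 2-pyrone with an alkyne.

Let us now retell what a forecaster made of these structures. The forecaster judged the alkyne a weak dienophile and the ring a deactivated diene. Both judgements should weigh on the barrier, and the alkyne would have to bend as well. The forecaster pictured one transition state and no intermediate. It reasoned that C3-C8 should lead, since that contact would join two atoms carrying only hydrogens, while C9-C7 would have to bring the difluoromethyl group close to the methyl group on C6. A central transition state was expected too.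

Now we walk along the path, and we need our conventions on the board. For the energies, barriers are counted from the complex of the two partners; unless something else is named they are given in electronic energy, in the gas phase, at B3LYP-D3(BJ)/def2-SVP. For the bonds, by bond order is meant the Wiberg bond order in the IAO basis, by charge the IAO charge.

Our eyes go to C3-C8 and C9-C7: at 1% of the stretch of the path in which the bonds change the electronic energy at B3LYP-D3(BJ)/def2-SVP in the gas phase is 13.6 kcal/mol above the complex of the two partners, with C3-C8 at 2.68 Å (bond order 0.05), C9-C7 at 2.66 Å (0.05).

Where along the path does the transition state lie? The transition state comes at 41% of the stretch of the path in which the bonds change. The blind forecast that the transition state would be central does not hold: the two forming bonds have made 31% of their change in bond order at the transition state, on average: by that measure (under 40% early, over 60% late) it is early; where it lies on the way, in per cent of the stretch, is another measure.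

Where do C9-C7 and C3-C8 stand at the transition state? At the transition state, C9-C7 and C3-C8 are about equally far along. For the two new bonds over the stretch as a whole, C3-C8 is half changed at 54% of the stretch of the path in which the bonds change, and C9-C7 is half changed at 52% of that stretch. On the sequence of the pair, the blind forecast that C3-C8 would change before C9-C7 along the path stays open: the calculation does not settle it. The forecast that the path would run in one stage holds: along the path the bonds change in one stage.

How high is the barrier? The calculation gives a barrier in electronic energy above the complex of the two partners at ωB97M-V/def2-TZVP//B3LYP-D3(BJ)/def2-SVP in the gas phase that comes to 25.8 kcal/mol. Our path itself carries a barrier in electronic energy above the complex of the two partners at B3LYP-D3(BJ)/def2-SVP in the gas phase that comes to 23.6 kcal/mol. The blind forecast of 25.0 kcal/mol for the barrier in electronic energy above the complex of the two partners at B3LYP-D3(BJ)/def2-SVP in the gas phase lies 1.4 kcal/mol over the calculated value and counts as a hit.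

We return once more to our two pairs of atoms. Then, for C3-C8 and C9-C7, at 96% of the stretch of the path in which the bonds change the electronic energy at B3LYP-D3(BJ)/def2-SVP in the gas phase is 20.2 kcal/mol below the complex of the two partners, with C3-C8 at 1.67 Å (bond order 0.91), C9-C7 at 1.61 Å (0.92).

At 96% of that stretch the path is not yet at its end: the energy there lies 15.2 kcal/mol above the minimum at the product end of the path. The step as a whole carries a -35.4 kcal/mol reaction energy in electronic energy between the minima at the two ends of the path at B3LYP-D3(BJ)/def2-SVP in the gas phase.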